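The forecaster had the two drawn structures, the list of bonds that change, and the method that would be used. It had no geometry, no energy and no bond order. The starting material is `C[C@H]1CN1C=O`, a three-membered ring of two carbons and one nitrogen, with a methyl group on one ring carbon and a formyl group on the nitrogen. The product is `C[C@H]1[CH-][NH+]1C=O`. Written with labels, the step is `C[C@@H]1[N:7](C=O)[CH2:8]1>>C[C@@H]1[NH+:7](C=O)[CH-:8]1`. A hydrogen moves between two neighbouring ring atoms: C8-H8 breaks and N7-H8 forms. As drawn, N7 ends up with a positive formal charge and C8 with a negative one. The formyl group stays on N7 and the methyl-bearing carbon takes no part. The three reacting atoms make a three-membered ring of their own at the transition state.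

From that picture the forecaster reasoned that a hydrogen shift between directly bonded atoms should be costly in itself. It pictured the hydrogen passing over the middle of the ring bond in a tight three-centre arrangement, with poor overlap expected and both bonds to hydrogen expected to be stretched. The forecaster argued that the charge-separated product would have nothing around it to stabilise it. It thought that the formyl group would give up its conjugation with the nitrogen lone pair once that nitrogen carries the hydrogen. The forecaster concluded that the product should lie high and that the transition state should therefore look like the product. It expected the hydrogen to sit closer to N7 than to C8 at that point. For the barrier it expected a value in the range of unassisted ylide formation from amines, pushed up by the loss of amide conjugation.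

Now the calculated geometry. The hydrogen starts with a C8-H8 distance of 1.10 Å at the reactant end of the path and finishes with an N7-H8 distance of 1.02 Å at the product end of the path. In between, the saddle point has lengths of 1.18 Å for N7-H8 and 1.41 Å for C8-H8 at the transition state, and it carries a single imaginary frequency of 1284i cm-1. As for the course of the path, the path has a single stage.

How far along are the two bonds to hydrogen? A word on definitions is needed here: the charges are IAO charges and the bond orders are of Wiberg's kind, in the IAO basis, at B3LYP-D3(BJ)/def2-SVP. On that footing, N7-H8 stands at 57% of its change in bond order at the transition state, and C8-H8 stands at 60% of its change in bond order. The calculation also gives a bond order of 0.65 for C8-N7 for the ring bond under the moving hydrogen. The charge on the carbon goes from -0.17 e on C8 at the reactant end of the path to -0.32 e on C8 at the transition state.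

Then the energies, with the convention stated once: what follows is electronic energy at M06-2X/def2-TZVP on geometries from B3LYP-D3(BJ)/def2-SVP in the gas phase wherever nothing else is named, with each barrier counted from the minimum at the reactant end of the path. The calculation gives a barrier of 72.0 kcal/mol in electronic energy above the minimum at the reactant end of the path at M06-2X/def2-TZVP//B3LYP-D3(BJ)/def2-SVP in the gas phase. The product side comes with a reaction energy of 58.1 kcal/mol in electronic energy between the minima at the two ends of the path at M06-2X/def2-TZVP//B3LYP-D3(BJ)/def2-SVP in the gas phase.

That leaves the guesses, one at a time. On the height of the climb, the blind forecast of 72.0 kcal/mol for the barrier in electronic energy above the minimum at the reactant end of the path at M06-2X/def2-TZVP//B3LYP-D3(BJ)/def2-SVP in the gas phase came out exactly right, which counts as a hit. On the bond being made, the blind forecast of 1.30 Å for N7-H8 at the transition state came out 0.12 Å too long, which counts as a hit. On the bond being given up, the forecast of 1.40 Å for C8-H8 came out 0.01 Å too short, which counts as a hit. On where the saddle point sits along the path, the blind forecast that the transition state would be late does not hold: this is a central transition state.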